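`[CH2:6]=[NH+:1][CH2-:4].CO[CH:2]=[CH2:3]`

Let us begin with what stays the same in both reactions. The dipole is `[CH2:6]=[NH+:1][CH2-:4]` each time, with N1 in the middle and a carbon end on either side, C6 and C4. Each time it meets an alkene with a terminal carbon, C3, and a carbon bearing one group, C2. Here is one of the two reactions as drawn: `[CH2:6]=[NH+:1][CH2-:4].CO[CH:2]=[CH2:3]>>CO[C@@H:2]1[CH2:4][NH:1][CH2:6][CH2:3]1`. Read it with me. Two bonds form, C6-C3 and C4-C2, and the product holds a ring of five atoms. C6-N1 drops to a single bond, and C3-C2 drops to a single bond.

Now, what is changed? One group on C2: the alkene is `[CH2:3]=[CH:2]OC` in the methoxy member and `[CH2:3]=[CH:2]C` in the methyl member. That group sits directly on a reacting atom, the one where C4-C2 forms. C6-C3 forms at the neighbouring carbon. You now have three questions. What happens to the barrier? What happens to each of the new bonds? Where does the charge sit on the reacting carbons?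

Take the barrier. For the energies, the level is ωB97M-V/def2-TZVP//B3LYP-D3(BJ)/def2-SVP in the gas phase, the energies are given in electronic energy and a barrier is counted from the separated molecules, unless something else is named. In the calculation, going from the methyl member to the methoxy member raises the barrier in electronic energy above the separated molecules at ωB97M-V/def2-TZVP//B3LYP-D3(BJ)/def2-SVP in the gas phase by 2.0 kcal/mol, from 1.7 kcal/mol to 3.7 kcal/mol.

Now look inside each transition state, both of them endo. For what comes next, by bond order is meant the Wiberg bond order in the IAO basis, by charge the IAO charge, at B3LYP-D3(BJ)/def2-SVP. Start at the carbon with the group. How long is C4-C2? In the optimised structures, C4-C2 at the transition state of the methyl member, 2.47 Å, and that bond at the transition state of the methoxy member, 2.48 Å, are about the same. Cross now to the other end of the alkene, and ask the same of C6-C3. Here C6-C3 at the transition state of the methoxy member, 2.42 Å, is shorter than that bond at the transition state of the methyl member, 2.50 Å. Within one member, you can also set the two bonds side by side: C6-C3 at the transition state of the methoxy member, 2.42 Å, is shorter than C4-C2, 2.48 Å. Which of the two has come further? At the transition state of the methyl member, C6-C3 and C4-C2 are about equally far along, and at the transition state of the methoxy member, C6-C3 and C4-C2 are about equally far along. And where on the path do these structures stand? The transition state is early in both members.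

Next, the charges, again from the carbon with the group. On that atom, the charge on C2 at the transition state of the methoxy member, 0.04 e, is more positive than that at the transition state of the methyl member, -0.14 e. Across the alkene bond, the charge on C3 at the transition state of the methoxy member, -0.36 e, is more negative than that at the transition state of the methyl member, -0.32 e. On the dipole's end, the charge on C4 at the transition state of the methyl member, -0.30 e, is more positive than that at the transition state of the methoxy member, -0.33 e.

Where does the step end? Computed over the whole step, the reaction energy in electronic energy between the separate, relaxed molecules of the two sides at ωB97M-V/def2-TZVP//B3LYP-D3(BJ)/def2-SVP in the gas phase for the methoxy member, -70.1 kcal/mol, is higher than that for the methyl member, -72.0 kcal/mol. Set this beside the barriers from the start: the barrier in electronic energy above the separated molecules at B3LYP-D3(BJ)/def2-SVP in the gas phase for the methoxy member, 1.9 kcal/mol, is higher than that for the methyl member, -0.5 kcal/mol.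

Does the C6-C3 distance at the transition state go along with the barrier?

In this pair the lower barrier in electronic energy above the separated molecules at ωB97M-V/def2-TZVP//B3LYP-D3(BJ)/def2-SVP in the gas phase goes with the longer C6-C3 distance at the transition state.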